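How high is the barrier of the step `c1coc(-c2cn[c:9]([N:3]=[N+:5]=[N-:7])[n:6]c2)n1>>c1coc(-c2cn[c:9]3[n:3][n:5][n:7][n:6]3c2)n1`, and how does that number depend on the kind of energy, the level and the medium?

The azide group sits on C9, a pyrimidine carbon flanked by two ring nitrogens, one of which is N6. Its three nitrogens form a chain, with N3 bonded to C9, a positive formal charge on N5 and a negative formal charge on N7. An oxazole ring sits on the pyrimidine carbon opposite C9. The drawn product carries a five-membered ring fused to the six-membered ring. The new bond is N6-N7, and no bond breaks. As drawn, from left to right, this step is an azide-tetrazole ring closure.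

One would expect the climb to come from bending the azide and from disturbing the pyrimidine ring as N6 becomes a bridgehead nitrogen. The forecaster reasoned that the new ring and the new nitrogen-nitrogen bond would be set against the delocalization lost from the ring lone pair and the azide, but it was mistaken about that lone pair, which lies in the ring plane and is not delocalized into the π system. It judged that the second ring nitrogen and the oxazolyl group would pull density from N6 and tilt the balance toward the azide. The tetrazole was expected to lie a little below the azide on balance.

Now to the numbers. The level is ωB97M-V/def2-TZVP//B3LYP-D3(BJ)/def2-SVP in the gas phase and the energies are given in electronic energy, unless something else is named; a barrier is counted from the reactant at its lowest located minimum. The calculation gives a barrier of 24.2 kcal/mol in electronic energy above the reactant at its lowest located minimum at ωB97M-V/def2-TZVP//B3LYP-D3(BJ)/def2-SVP in the gas phase. The blind forecast of 22.0 kcal/mol for the barrier in electronic energy above the reactant at its lowest located minimum at ωB97M-V/def2-TZVP//B3LYP-D3(BJ)/def2-SVP in the gas phase was 2.2 kcal/mol too low.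

The kind of energy comes first. With zero-point energy included, the saddle point stands at a barrier of 23.6 kcal/mol in electronic energy with zero-point energy above the reactant at its lowest located minimum at ωB97M-V/def2-TZVP//B3LYP-D3(BJ)/def2-SVP in the gas phase.

The enthalpy of activation is the heat content of the saddle point minus that of the reactant, with zero-point and thermal energy included. For this quantity the saddle point has a barrier of 23.0 kcal/mol in enthalpy above the reactant at its lowest located minimum at ωB97M-V/def2-TZVP//B3LYP-D3(BJ)/def2-SVP in the gas phase.

Passing to free energy, the harmonic treatment yields a barrier of 24.4 kcal/mol in free energy (harmonic, 1 atm) above the reactant at its lowest located minimum at ωB97M-V/def2-TZVP//B3LYP-D3(BJ)/def2-SVP in the gas phase. Treating the low modes after Grimme yields a barrier of 24.3 kcal/mol in free energy (low modes after Grimme, 1 atm) above the reactant at its lowest located minimum at ωB97M-V/def2-TZVP//B3LYP-D3(BJ)/def2-SVP in the gas phase. The standard state enters next, with a barrier of 24.3 kcal/mol in free energy (low modes after Grimme, 1 M) above the reactant at its lowest located minimum at ωB97M-V/def2-TZVP//B3LYP-D3(BJ)/def2-SVP in the gas phase.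

Then comes the level of theory. Keeping the structures of the saddle point and of the minima on both sides as B3LYP-D3(BJ)/def2-SVP gave them, the barrier in electronic energy above the reactant at its lowest located minimum in the gas phase is 25.0 kcal/mol at B3LYP-D3(BJ)/def2-SVP, 24.8 kcal/mol at B3LYP-D3(BJ)/def2-TZVP, 25.2 kcal/mol at PBE0-D3(BJ)/def2-SVP, 26.1 kcal/mol at ωB97X-D/def2-TZVP and 24.2 kcal/mol at ωB97M-V/def2-TZVP.

Continuum models of solvent come last. Going from the gas phase to the SMD (solvation model based on density) continuum model of toluene at B3LYP-D3(BJ)/def2-SVP, in electronic energy, lowers the barrier, counted from the reactant at its lowest located minimum, by 1.5 kcal/mol. For the other solvent, going from the gas phase to the SMD (solvation model based on density) continuum model of acetonitrile at B3LYP-D3(BJ)/def2-SVP, in electronic energy, lowers the barrier, counted from the reactant at its lowest located minimum, by 2.5 kcal/mol.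

The step leads to the fused tetrazole. The path has a 1.7 kcal/mol reaction energy in electronic energy between the minima at the two ends of the path at ωB97M-V/def2-TZVP//B3LYP-D3(BJ)/def2-SVP in the gas phase. The two sides have a 1.5 kcal/mol reaction energy in electronic energy between the separate, relaxed molecules of the two sides at ωB97M-V/def2-TZVP//B3LYP-D3(BJ)/def2-SVP in the gas phase. The blind forecast of -4.0 kcal/mol for the reaction energy in electronic energy between the separate, relaxed molecules of the two sides at ωB97M-V/def2-TZVP//B3LYP-D3(BJ)/def2-SVP in the gas phase was 5.5 kcal/mol too low.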